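`C/[CH:4]=[N:8]\C[CH:3]=[C:6]=O`

A methyl group and a hydrogen sit on the imine carbon C4, and a hydrogen and a methylene group sit on the ketene carbon C3, in the one-molecule step `C/[CH:4]=[N:8]\C[CH:3]=[C:6]=O>>C[C@H:4]1[C:6](=O)[C@H:3]2C[N:8]21`. This step is classed by the bonds that change in it: a carbon-carbon bond forms, a carbon-nitrogen bond forms, a carbon-carbon double bond becomes a single bond and a carbon-nitrogen double bond becomes a single bond; the other members are steps that start from one molecule, taken from a public data set and computed anew, that share this pattern. Of a structure only the changing bonds, and which of them have an atom in common, decide on membership; 9 non-hydrogen atoms is the largest member's size. The reactant is an open chain with an unsaturated unit at each end. At one end stands the imine, whose double bond C4-N8 joins the methyl-bearing carbon to the nitrogen, and N8 carries the methylene group. At the other end stands the ketene, in which C3 is doubly bonded to C6 and C6 is doubly bonded to oxygen. A single methylene carbon separates N8 from C3. In the step, C4-C6 forms, joining the imine carbon to the carbonyl carbon of the ketene, and C3-N8 forms, joining the terminal ketene carbon to the imine nitrogen. C3-C6 drops to a single bond, and C4-N8 drops to a single bond. At the saddle point the reacting atoms form a ring of four atoms. The product is a bicycle: a new four-membered ring carries a ketone at C6, and a new three-membered ring holds the methylene carbon, the two rings sharing the C3-N8 bond. N8 now bears three carbons. Gas phase, electronic energies, barriers from the minimum at the reactant end of the path; the geometries come from B3LYP-D3(BJ)/def2-SVP. +2.7 kcal/mol: by so much this step's barrier moves from B3LYP-D3(BJ)/def2-SVP, 42.6 kcal/mol, to ωB97M-V/def2-TZVP, 45.3 kcal/mol. In its class, 91 steps computed alike, the same change comes to -2.8 kcal/mol in the median and to between -6.6 kcal/mol and +1.3 kcal/mol in eight of ten: this step lies over the upper end of that span. A median move of -2.8 kcal/mol is less than the scatter around it: the allowance counts for more than the median; take the barrier at B3LYP-D3(BJ)/def2-SVP of a next step computed alike and add the median of its class; the barrier at ωB97M-V/def2-TZVP should lie within 4.1 kcal/mol of that: of the steps counted, eight of ten or more bear that out. Left as it stands, this step's 42.6 kcal/mol at B3LYP-D3(BJ)/def2-SVP lies 2.7 kcal/mol from its barrier at ωB97M-V/def2-TZVP; adding the median gives 39.8 kcal/mol and leaves 5.5 kcal/mol: outside the allowance; on this step the median added makes the miss larger, not smaller. The 91 steps counted include this step.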